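A: Start with the drawings. In `COc1cccc([C:8]2=[CH:6][CH:3]=[CH:7][C@@H:5]2[SiH3:1])c1` and in `CO[C:8]1=[CH:6][CH:3]=[CH:7][C@@H:5]1[SiH3:1]` the silyl group sits on C5, and the neighbouring ring carbon C8 carries the group that varies: a 3-methoxyphenyl group in one member, a methoxy group in the other.

B: Does the varied group stand on a reacting atom, or further off?

A: On a reacting atom. Si1-C8 forms and Si1-C5 breaks, and the silyl group ends up on the very carbon that holds the varied group. Around the ring, C5-C7 and C6-C3 rise to double bonds, while C8-C6 and C3-C7 drop to single bonds. The two members share all of this and differ in the group on C8 alone.

B: What would one expect from the structures?

A: The forecaster expected the methoxy member to have the lower barrier. It reasoned that the oxygen bonded directly to C8 would donate toward a silicon bridging C5 and C8. The forecaster argued that conjugation lost at C8 would cost both members alike. It reasoned that a silyl group arriving at a carbon with an aryl ring would meet a tight geminal arrangement, whereas a methoxy group would be small and could turn away. The forecaster judged that the methoxy group on the distant aryl ring would be too remote to matter. The forecaster expected a definite gap between the two barriers, with the methoxy member below.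

B: Now the barriers.

A: What follows is electronic energy at ωB97M-V/def2-TZVP on geometries from B3LYP-D3(BJ)/def2-SVP in the gas phase wherever nothing else is named, with each barrier counted from the reactant at its lowest located minimum. The blind forecast that the methoxy member would have the lower barrier does not hold: the barrier in electronic energy above the reactant at its lowest located minimum at ωB97M-V/def2-TZVP//B3LYP-D3(BJ)/def2-SVP in the gas phase for the 3-methoxyphenyl member, 14.4 kcal/mol, is lower than that for the methoxy member, 19.3 kcal/mol. As to the gap, the blind forecast of 2.0 kcal/mol for the gap by which the methoxy member would lie below the other, both barriers taken in electronic energy above the reactant at its lowest located minimum at ωB97M-V/def2-TZVP//B3LYP-D3(BJ)/def2-SVP in the gas phase, came out 6.9 kcal/mol too large.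

B: And going from one member to the other?

A: The barrier in electronic energy above the reactant at its lowest located minimum at ωB97M-V/def2-TZVP//B3LYP-D3(BJ)/def2-SVP in the gas phase of the 3-methoxyphenyl member lies 4.9 kcal/mol below that of the methoxy member.

B: Then the transition states. The carbon holding the varied group is the one receiving silicon, so what charge stands there?

A: Bond orders are Wiberg bond orders in the IAO basis and charges are IAO charges, at B3LYP-D3(BJ)/def2-SVP. The charge on C8 at the transition state of the 3-methoxyphenyl member, -0.10 e, is more negative than that at the transition state of the methoxy member, 0.09 e.

B: How far have the forming and breaking bonds come in each member?

A: The mean share of their change in bond order that the two forming and breaking bonds have made at the transition state of the methoxy member, 60%, is larger than that at the transition state of the 3-methoxyphenyl member, 53%.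

B: Where does that place each transition state on the path?

A: The transition state of the methoxy member is late, and the transition state of the 3-methoxyphenyl member is central.

B: What about silicon, the carbon it leaves, and how evenly the bonds change?

A: The two members are about the same in the charge on Si1, the charge on C5 and the synchronicity, all at the transition state.

B: Where does the step end?

A: The reaction energy in electronic energy between the separate, relaxed molecules of the two sides at ωB97M-V/def2-TZVP//B3LYP-D3(BJ)/def2-SVP in the gas phase for the methoxy member, 14.1 kcal/mol, is higher than that for the 3-methoxyphenyl member, 5.3 kcal/mol.

B: Is there a second pair of barriers to set beside the first?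

A: The barrier in electronic energy above the reactant at its lowest located minimum at B3LYP-D3(BJ)/def2-SVP in the gas phase for the 3-methoxyphenyl member, 17.0 kcal/mol, is lower than that for the methoxy member, 20.9 kcal/mol.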